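Notes to self, for rechecking my sense of this step later. The forecaster could see the structures, the bonds that change, the level, the medium and what was asked; it could see no number from the calculation, so every line of its reasoning starts from the drawing. The step it saw is this one: `CC(=O)/[CH:1]=[N+:5](\C)[CH2-:3].CC(=O)O[CH:7]=[CH2:9]>>CC(=O)O[C@@H:7]1[C@@H:1](C(C)=O)[N:5](C)[CH2:3][CH2:9]1`.

As drawn, from left to right, this step is a 1,3-dipolar cycloaddition of an azomethine ylide to an alkene.

Partner A is `[CH2-:3]/[N+:5](C)=[CH:1]/C(C)=O`, which bears C1, C3 and N5, and partner B is `[CH2:9]=[CH:7]OC(C)=O`, which bears C7 and C9.

Reading the drawing: C1 carries the acetyl group and sits on the carbon-nitrogen double bond, N5 carries a methyl group and a formal plus, and C3 is a methylene end with a formal minus. C7 carries the acetoxy group and C9 is the bare methylene end of the alkene. Two bonds form, C1-C7 and C3-C9, and C7-C9 drops to a single bond, as does C1-N5. The product is a five-membered ring with one nitrogen in it, and the acetyl and acetoxy groups stand on neighbouring carbons.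

The forecaster reasoned that a bare methylene carbanion made C3 the most nucleophilic atom in the system, which is probably mistaken, as the enolate-like C1 is usually the nucleophilic end of such an ylide. On that premise it expected C3 to reach for C9, the terminal methylene that it mistakenly thought the acetoxy oxygen should deactivate least; as a π donor, that oxygen makes C9 the electron-rich, nucleophilic end of the alkene. In keeping with its view of C3, the forecaster argued that the acetyl group would make C1 a poorer nucleophile. It thought that a substituted C7 tied to the acetoxy oxygen would slow the C1-C7 contact. It therefore expected C3-C9 to be clearly shorter at the transition state than C1-C7, and it expected C1-C7 to be quite long. The forecaster judged partner B a modest dipolarophile because its double bond seemed neither strongly polarized nor conjugated with a strong acceptor. It thought that the acetyl group would temper partner A as well. The forecaster concluded that the barrier would sit above that for an activated alkene partner and that nothing prohibitive would stand in the way. The forecaster pictured the geometry as roughly midway between the separated molecules and the ring, so it concluded that the transition state would be central.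

Now the calculation, for the exo transition state in which the carbonyl of the acetyl group on C1 is s-cis to the C1-N5 bond. The path runs in one stage, and the saddle point has a single imaginary frequency of 360i cm-1.

How long are the two new contacts there? The optimised structure has a C1-C7 distance of 2.49 Å at the transition state; the forecast of 2.45 Å for C1-C7 came out 0.04 Å too short, which counts as a hit. For the other contact, the same structure has a C3-C9 distance of 2.25 Å; the forecast of 2.18 Å for C3-C9 came out 0.07 Å too short, which counts as a hit. For scale, the closed ring has a C1-C7 distance of 1.57 Å at the product end of the path and a C3-C9 distance of 1.55 Å.

How far have the bonds come at the saddle point? By bond order is meant the Wiberg bond order in the IAO basis, by charge the IAO charge, at B3LYP-D3(BJ)/def2-SVP. The computed structure carries a C1-C7 bond order of 0.23 at the transition state and a C3-C9 bond order of 0.34. Inside the partners it carries a C7-C9 bond order of 1.58 and a C3-N5 bond order of 1.37. C1-C7 has made 25% of its change in bond order, and C3-C9 has made 35% of its change in bond order. On average the two forming bonds stand at 30% of their change in bond order. As for where the saddle point sits along the path, the blind forecast that the transition state would be central does not hold: the transition state is early.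

Next, the electrons. Between the partners, partner A has given up 0.09 e of charge at the transition state, and partner B has taken up 0.09 e of charge at the transition state. Partner A has the HOMO of partner A at -5.2 eV at B3LYP-D3(BJ)/def2-SVP and the LUMO of partner A at -1.5 eV at B3LYP-D3(BJ)/def2-SVP. Partner B has the HOMO of partner B at -7.0 eV at B3LYP-D3(BJ)/def2-SVP and the LUMO of partner B at -0.5 eV at B3LYP-D3(BJ)/def2-SVP. Turning to the gaps between those orbitals, the gap from the HOMO of partner A to the LUMO of partner B at B3LYP-D3(BJ)/def2-SVP, 4.7 eV, is smaller than the gap from the HOMO of partner B to the LUMO of partner A at B3LYP-D3(BJ)/def2-SVP, 5.5 eV.

What does it cost to get to the saddle point? The setting, unless another is named: enthalpy, ωB97M-V/def2-TZVP//B3LYP-D3(BJ)/def2-SVP, the gas phase, with a barrier measured from the separated molecules. The saddle point costs 8.9 kcal/mol of electronic energy to distort partner A into its transition-state shape at B3LYP-D3(BJ)/def2-SVP in the gas phase. It also costs 10.0 kcal/mol of electronic energy to distort partner B into its transition-state shape at B3LYP-D3(BJ)/def2-SVP in the gas phase. Against that stands an electronic interaction energy of -19.6 kcal/mol between the two distorted partners at the transition state at B3LYP-D3(BJ)/def2-SVP in the gas phase. Over the whole step the calculation has a reaction energy of -58.4 kcal/mol at ωB97M-V/def2-TZVP//B3LYP-D3(BJ)/def2-SVP in the gas phase, in enthalpy, between the separate, relaxed molecules of the two sides. The climb itself comes out as a barrier of 5.2 kcal/mol at ωB97M-V/def2-TZVP//B3LYP-D3(BJ)/def2-SVP in the gas phase, in enthalpy, above the separated molecules. The blind forecast of 14.0 kcal/mol for the barrier in enthalpy above the separated molecules at ωB97M-V/def2-TZVP//B3LYP-D3(BJ)/def2-SVP in the gas phase came out 8.8 kcal/mol too high.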